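You start from the bonds that have to be made and broken, and you read their atom labels off the drawing: `N[C:4](C[CH:6]([NH2:8])[CH2:3]O)=[O:2]>>[H]/[N:8]=[CH:6]/C[C:4](N)([OH:2])[CH2:3]O`. This step is classed by the bonds that change in it: a carbon-carbon bond forms, a hydrogen-oxygen bond forms, a carbon-carbon bond breaks, a hydrogen-nitrogen bond breaks, a carbon-nitrogen single bond becomes a double bond and a carbon-oxygen double bond becomes a single bond; the other members are steps that start from one molecule, taken from a public data set and computed anew, that share this pattern. Of a structure only the changing bonds, and which of them have an atom in common, decide on membership; 10 non-hydrogen atoms is the largest member's size.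

Which bonds are they? C3-C4 and O2-H8 form, while C6-C3 and N8-H8 break. And the molecule you begin with? It is an open chain with a primary amide at one end: C4 carries the carbonyl oxygen O2 and an amino group, and a methylene links C4 to C6. C6 carries one hydrogen and the amino nitrogen N8, which bears H8 and a second hydrogen. C6 is also bonded to C3, a methylene that bears a hydroxyl group. C6-N8 rises to a double bond, and C4-O2 drops to a single bond. At the saddle point the reacting atoms form a ring of six atoms: C3, C4, O2, H8, N8 and C6. What is new in the product? The chain now ends in an imine, where C6 bears one hydrogen and N8 bears one hydrogen. C4 is now a saturated carbon bearing the hydroxyl group made of O2 and the former H8, the amino group, the methylene of the chain and the hydroxymethyl group of C3.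

Gas phase, electronic energies, barriers from the minimum at the reactant end of the path; the geometries come from B3LYP-D3(BJ)/def2-SVP. At B3LYP/def2-SVP this step's barrier is 76.1 kcal/mol, at B3LYP-D3(BJ)/def2-SVP 74.2 kcal/mol: a move by -1.9 kcal/mol. Over 60 steps of the class, computed alike, that change has a median of -0.8 kcal/mol; its middle eight tenths run from -2.0 kcal/mol to +0.3 kcal/mol: this step lies inside that span. The class moves by -0.8 kcal/mol in the median, by less than its allowance; on a single step the median may help or not; for a next step computed alike expect the barrier at B3LYP-D3(BJ)/def2-SVP within 1.2 kcal/mol of its barrier at B3LYP/def2-SVP plus the class's median: in the class itself that held for eight of ten or more of the steps. With nothing added this step's barrier at B3LYP/def2-SVP lies 1.9 kcal/mol from the one at B3LYP-D3(BJ)/def2-SVP; the class's median brings it to 75.3 kcal/mol, which is 1.1 kcal/mol off: within the allowance. This step is one of the 60 steps counted.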